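`COC(=O)[CH:5]=[N+:4]=[N-:7].FC(F)(F)[N:8]=[CH2:3]`

Start with the five atoms C5, N4, N7, N8 and C3: at the saddle point they are a ring of five reacting atoms, and you will find every bond that changes in that ring. The reaction as drawn is `COC(=O)[CH:5]=[N+:4]=[N-:7].FC(F)(F)[N:8]=[CH2:3]>>COC(=O)[C@H:5]1[N:4]=[N:7][N:8](C(F)(F)F)[CH2:3]1`. As drawn, from left to right, this step is a 1,3-dipolar cycloaddition of a diazo compound to an imine.

What are the two molecules? The diazo compound is `COC(=O)[CH:5]=[N+:4]=[N-:7]`. You see that its C5 carries one hydrogen and a methyl ester group, attached through the carbonyl carbon of the ester, and that C5 is double-bonded to N4. N4 bears a formal positive charge and is double-bonded to N7, the terminal nitrogen, which bears a formal negative charge. C5, N4 and N7 are thus a chain of three atoms, with C5 and N7 at its ends. The imine is `[CH2:3]=[N:8]C(F)(F)F`. Its C3 is a methylene end with two hydrogens, double-bonded to N8, and N8 carries the trifluoromethyl group, attached through the carbon of that group.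

Which bonds change? Two bonds form, each between the two molecules. C5-C3 forms, joining the carbon of the diazo compound to the methylene end of the imine. N7-N8 forms, joining the terminal nitrogen of the diazo compound to the nitrogen of the imine. C5-N4 drops to a single bond. C3-N8 drops to a single bond. N4-N7 is drawn double on each side of the arrow.

And what is new in the product, `COC(=O)[C@@H:5]1[CH2:3][N:8](C(F)(F)F)[N:7]=[N:4]1`? It has a ring, closed by C5-C3 and N7-N8, and N4 and N7 bear no formal charge. C5 now bears the ester group, one hydrogen, N4 and C3; N8 bears the trifluoromethyl group, N7 and C3.

B3LYP-D3(BJ)/def2-SVP for energies, geometries and harmonic frequencies alike, ideal gases at 298.15 K and 1 atm each; in this class two molecules meet at the saddle point, and barriers count from the separated molecules. Added here are the changes in zero-point energy and thermal enthalpy and the entropy term, which is minus the temperature times the change in entropy. This reaction's barrier: 11.2 kcal/mol in electronic energy, 25.0 kcal/mol in free energy; the correction is +13.8 kcal/mol. By itself the entropy term is +13.1 kcal/mol: two molecules that moved freely are one unit at the saddle point, and that motion is now vibration. Over 54 counted reactions of the class: a median of +14.7 kcal/mol, +13.8 kcal/mol to +15.8 kcal/mol for four in five; here it lies at the lower end of that range. Among these reactions a correction of +14.7 kcal/mol brought the electronic barrier to the one in free energy, within a margin of 1.1 kcal/mol, in at least four cases in five. 11.2 kcal/mol plus 14.7 kcal/mol makes 25.9 kcal/mol; computed: 25.0 kcal/mol; the gap, 0.9 kcal/mol, lies inside the margin.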